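To make and break in `C[C:5]#[CH:8].FC(F)[S:4][OH:9]>>C/[CH:5]=[CH:8]/[S@@:4](C(F)F)=[O:9]`: C5-H9 and C8-S4 form, O9-H9 breaks. As drawn, from left to right, this step is a syn addition of a sulfenic acid to an alkyne over five centres, giving the vinyl sulfoxide. The alkyne is propyne: C5 is its internal carbon and bears the methyl group, and C8 is its terminal carbon and bears one hydrogen. In the acid, sulfur S4 carries the difluoromethyl group and O9, and O9 carries H9, its only hydrogen. New in the product: C5 bears the methyl group and the former H9, C8 bears its hydrogen and S4, and C5-C8 is drawn double where the alkyne has it triple, with methyl and sulfur trans across it. S4 now bears C8, the difluoromethyl group and O9, drawn with a double bond, and it is a stereocentre as drawn. Both barriers are electronic energies in the gas phase, counted from the separated molecules, on geometries from B3LYP-D3(BJ)/def2-SVP. This step's barrier reads 17.9 kcal/mol at B3LYP/def2-SVP and 13.0 kcal/mol at B3LYP-D3(BJ)/def2-SVP, a move by -4.9 kcal/mol. The median move among 338 steps of its class computed alike is -6.4 kcal/mol; between -9.1 kcal/mol and -5.1 kcal/mol fall eight of ten moves: this step lies over the upper end of that span. On a next step computed alike the B3LYP/def2-SVP barrier and the class's median together estimate the barrier that B3LYP-D3(BJ)/def2-SVP would give, allowance 2.7 kcal/mol: eight of ten or more of the counted steps lay inside. With no median added, this step's two barriers, 17.9 kcal/mol and 13.0 kcal/mol, are 4.9 kcal/mol apart; the sum with the median is 11.5 kcal/mol, 1.5 kcal/mol the distance left: within the allowance; that allowance is the span's longer side from the median: a step can lie beyond the end nearer the median and within the allowance. This step is itself among the 338 steps counted.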